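`C[C@@H:7]1[NH:5][C:1](=O)[CH2:4]1`

Question: what becomes of the bonds of a lactam ring that splits into two molecules, how far is the barrier of that step corrected, and what margin goes with a further step?

The ring of atoms in which the bonds change is N5, C1, C4 and C7, the ring of the beta-lactam in the reaction `C[C@@H:7]1[NH:5][C:1](=O)[CH2:4]1>>[H]/[N:5]=[CH:7]\C.O=[C:1]=[CH2:4]`.

In this step, as in every member of its class, a carbon-carbon bond breaks, a carbon-nitrogen bond breaks, a carbon-carbon single bond becomes a double bond and a carbon-nitrogen single bond becomes a double bond; the members are steps that start from one molecule, all from two public data sets and recomputed here.

The sorting looks at the changing bonds and at which of them share an atom, at nothing beyond in the molecule; the members hold up to 9 non-hydrogen atoms.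

The reactant is a neutral beta-lactam whose ring runs from N5 to C1, C4 and C7 and back to N5, four atoms in all. C1 is the carbonyl carbon, with a double bond to its oxygen and single bonds to N5 and C4. C4 is a methylene carbon between C1 and C7. C7 bears a methyl group and one hydrogen and is the stereocentre of the molecule, and N5 bears one hydrogen.

The two bonds that break share no atom: C7-C4 breaks, and N5-C1 breaks. The other two bonds of the ring change their order: C4-C1 rises to a double bond, and C7-N5 rises to a double bond. At the saddle point the reacting atoms form a ring of four atoms.

The products are two neutral molecules, ketene and an imine. In ketene, C1 now bears two double bonds, one to oxygen and one to C4. In the imine, C7 is the sole heavy neighbour of N5, and C7 is no longer a stereocentre.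

One level throughout, B3LYP-D3(BJ)/def2-SVP, geometries and harmonic frequencies included; 298.15 K, an ideal gas at 1 atm; in this class one molecule passes through the saddle point; each barrier is taken from the minimum at the reactant end of the path.

The Gibbs free energy of activation is the electronic barrier plus the changes in zero-point energy and thermal enthalpy, plus the entropy term, which is minus the temperature times the change in entropy.

A correction of -3.7 kcal/mol leads from this step's barrier of 62.7 kcal/mol in electronic energy to 59.0 kcal/mol in free energy.

-1.1 kcal/mol is the entropy term by itself: translation and nearly all rotation of the single molecule carry through to the saddle point unchanged.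

Counted over 77 of the class's steps, the correction has a median of -3.5 kcal/mol; the middle four fifths reach from -4.7 kcal/mol to -2.2 kcal/mol; the step told here lies inside that range.

A margin of 1.3 kcal/mol around the electronic barrier less 3.5 kcal/mol took in at least four in five of these steps: keep it for a further step.

On this step the rule predicts 59.2 kcal/mol, the calculation finds 59.0 kcal/mol, 0.2 kcal/mol away, inside the margin.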